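Two groups stand side by side on the benzene ring of `C[c:1]1[c:11]([O:9][CH2:12][CH:5]=[CH2:3])[cH:2][cH:10][cH:4][cH:8]1`: a methyl group on C1 and an allyloxy chain on C11. In that chain O9 is joined to the methylene carbon C12, C12 is joined to C5, and C5 carries a double bond to the terminal methylene carbon C3. The product as drawn is `C[C@:1]1([CH2:3][CH:5]=[CH2:12])[C:11](=[O:9])[CH:2]=[CH:10][CH:4]=[CH:8]1`.

As drawn, from left to right, this step is a Claisen-type [3,3]-sigmatropic rearrangement of an allyl vinyl or allyl aryl ether, sulfide or amine.

Neither C1 nor C11 bears a hydrogen, while the other ring carbons, C2, C10, C4 and C8, bear one each. C1 has C11 and C8 as its ring neighbours, so the carbon that receives the chain lies next to the carbon that held the oxygen. One bond between heavy atoms is new, C1-C3, and one is lost, O9-C12. Along the chain, C12-C5 rises to a double bond and C5-C3 drops to a single bond. C11-O9 rises to a double bond. In the ring, C1-C11, C8-C1, C11-C2 and C10-C4 drop to single bonds, whereas C2-C10 and C4-C8 rise to double bonds.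

The new molecule is a cyclohexadienone with a ketone carbonyl at C11. C1 is now a quaternary centre, drawn with a defined configuration, bearing the methyl group and an allyl chain attached through C3, and C12 is the terminal methylene carbon of that chain. The transition state of the step has a boat shape, its ring made up of the reacting atoms C1, C11, O9, C12, C5 and C3.

Both barriers are electronic energies in the gas phase, counted from the reactant at its lowest located minimum, on geometries from B3LYP-D3(BJ)/def2-SVP. This step's barrier is 38.8 kcal/mol at B3LYP-D3(BJ)/def2-SVP and 36.5 kcal/mol at B3LYP-D3(BJ)/def2-TZVP: it moves by -2.3 kcal/mol. Of its class 2,091 steps are computed alike: for them that move has a median of -1.3 kcal/mol, and eight of ten lie between -2.2 kcal/mol and -0.1 kcal/mol: this step lies under the lower end of that span. A next step of this class computed alike: its barrier at B3LYP-D3(BJ)/def2-SVP plus the class's median, give or take 1.2 kcal/mol, is what to expect at B3LYP-D3(BJ)/def2-TZVP: it held in eight of ten or more of these steps. For this step too the sum came within the allowance: 37.5 kcal/mol, 1.0 kcal/mol from its barrier at B3LYP-D3(BJ)/def2-TZVP. This step's barrier is better taken from ωB97M-V/def2-TZVP, which on the same geometries gives 46.1 kcal/mol.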